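Start with what gets made and what gets undone, in this step: `[Pd+:4]<-1(<-[P:1](C)(C)C)(<-[CH2:6]=[CH:3]1C#N)(<-[P:2](C)(C)C)[c:5]1cc(c(O)cc1O)-c1c(c[nH]n1)C(=O)Nc1ccc(O)cc1>>[Pd+:4]1(<-[P:1](C)(C)C)(<-[P:2](C)(C)C)<-[c:5]2([CH2:6][C@@H:3]1C#N)cc(c(cc2O)O)-c1n[nH]cc1C(Nc1ccc(cc1)O)=O`. In the drawing C5-C6 forms while Pd4-C6 breaks, C3-C6 drops to a single bond, Pd4-C3 becomes a σ bond and Pd4-C5 loosens. The change drawn is an insertion of an alkene into a bond between cationic palladium and an aryl carbon. Reading the drawing from the metal outward, the aryl ring is attached to Pd4 through C5, and a hydroxyl group sits on the ring carbon next to C5. A second hydroxyl group sits further round the ring, beside a pyrazole ring, and that pyrazole carries an amide whose nitrogen bears a phenol ring. The alkene is held side-on through C3 and C6; C6 is its terminal methylene, and C3 carries a nitrile. In the end drawing C6 is attached to C5, C3 stays on Pd4 with its nitrile, and C3 has become a stereocentre. The pyrazole, the amide and the phenol keep all their bonds throughout. The ligands on Pd4 at the start include two trimethylphosphine ligands. The complex holds a single positive charge in all, and the counterion was left out. Both energies and geometries stem from OrbMol v2, which is a neural network potential.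

The drawing leaves several things open. Which atoms sit opposite each other on the metal, and do other ligand arrangements enter? Does the alkene need to turn before it can reach C5? Does C5 leave the metal once C6 is attached to it? How far apart are C5 and C6 along the way, and how does the metal's hold on each carbon change? What does the step cost, and what does it give back?

At the start C5 stands across Pd4 from P1, at the end C3 from P2; rearranged forms were not computed. The alkene starts in the plane of the other ligands, so no turn from an upright form is in the barrier. At the end C5 still fills a site on Pd4, and the drawing gives this looser hold as an arrow.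

On to the shape, carbon framework first. C5-C6 is 2.62 Å at the start, 2.08 Å at the transition state and 1.52 Å at the end. C3-C6 is 1.36 Å at the start, 1.42 Å at the transition state and 1.52 Å at the end. Then the metal's contacts with the carbons. Pd4-C5 is 2.06 Å at the start and 2.11 Å in the transition structure. At the start Pd4-C6 is 2.48 Å, at the saddle point 2.43 Å, at the end 2.71 Å. Pd4-C3 moves from 2.17 Å at the saddle point to 2.07 Å at the end. Then the phosphines. Pd4-P1 is 2.41 Å at the start, 2.34 Å at the saddle point and 2.27 Å at the end. At the saddle point Pd4-P2 measures 2.31 Å; it is 2.28 Å at the start and 2.39 Å at the end. The angle P1-Pd4-P2 is 98° at the start, 97° in the transition structure and 97° at the end.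

OrbMol v2 imitates ωB97M-V/def2-TZVPD; a small network taught at this level on similar steps corrected the electronic energies. Now the energies. The zero is the first minimum, with gas-phase electronic energy. The step has an activation barrier of 3.8 kcal/mol. A single initial conformer lies behind the barrier. The step ends 23.2 kcal/mol below its start, and it carries a return barrier of 27.0 kcal/mol.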